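How does this step run, and how far apart do two kinds of calculation put its barrier?

Start with the drawing, `C[C:3](C)=[CH:4][C:7](=[O:5])[O:8]N>>C[C:3](C)([O:8]N)[CH:4]=[C:7]=[O:5]`: at one end of the carbon-carbon double bond, C3 bears two methyl groups; at the other, C4 bears one hydrogen and the carbonyl carbon C7. C7 carries O5 as its carbonyl oxygen and O8 as its singly bonded oxygen, and O8 in turn carries an amino group. The bonds that change in this step: a carbon-oxygen bond forms, a carbon-oxygen bond breaks, a carbon-carbon single bond becomes a double bond and a carbon-carbon double bond becomes a single bond; the members of its class, steps that start from one molecule, drawn from two public data sets and recomputed here, share this pattern. In the steps of one class the same bonds change and the same ones share an atom; the members have at most 10 non-hydrogen atoms.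

The reactant is a single open-chain molecule, an acyl derivative of hydroxylamine with a carbon-carbon double bond next to its carbonyl group; as drawn, neither it nor the product has a ring or a formal charge. In this step, C7-O8 breaks and C3-O8 forms, and C3-C4 drops to a single bond. C7-C4 rises to a double bond. The product is a ketene, in which C7 bears only C4 and O5, and C3, now with four single bonds, bears O8 with its amino group. At the saddle point, four of the five labelled atoms form a ring, and the other labelled atom lies outside it.

Geometries from B3LYP-D3(BJ)/def2-SVP; on them electronic energies in the gas phase, barriers from the minimum at the reactant end of the path. This step's barrier is 55.0 kcal/mol at B3LYP/def2-SVP and 53.7 kcal/mol at B3LYP-D3(BJ)/def2-SVP: it moves by -1.3 kcal/mol. Over 302 steps of the class, computed alike, that change has a median of -0.4 kcal/mol; its middle eight tenths run from -1.1 kcal/mol to +0.2 kcal/mol: this step lies under the lower end of that span. A small median move, -0.4 kcal/mol: the allowance is what to mind; the barrier at B3LYP-D3(BJ)/def2-SVP of a next step computed alike is estimated by its barrier at B3LYP/def2-SVP with the class's median added, give or take 0.7 kcal/mol: of the steps counted, eight of ten or more bear that out. Taken as it is, this step's barrier at B3LYP/def2-SVP misses the one at B3LYP-D3(BJ)/def2-SVP by 1.3 kcal/mol; the class's median added gives a sum of 54.6 kcal/mol, 0.9 kcal/mol away: outside the allowance. This step is itself among the 302 steps counted.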